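Which bonds change in the step `C[C@H:9]([C:1](=O)O)/[CH:3]=[CH:4]\N>>C[C@H:9]1[C@H:4](N)[C@@H:3]1[C:1](=O)O`, and how high is its barrier? C9 carries a methyl group, a hydrogen and, through C1, the carboxylic acid group, and it is joined to C3, one end of a carbon-carbon double bond. C3 bears one hydrogen. C4, the other end of that double bond, bears one hydrogen and an amino group, and the amino group stands cis to C9 across the double bond. C1 is the carbon of the carboxylic acid group, with its carbonyl oxygen and its hydroxyl group, and it is joined to C9. Steps of two public data sets, computed anew, with the same pattern of forming, breaking and order-changing bonds between the same elements make up its class.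

The reactant `C[C@@H:9](/[CH:3]=[CH:4]\N)[C:1](=O)O` is an open chain with a single stereocentre, C9, and it carries no formal charge. One molecule goes in and one comes out, and the two are isomers. Set side by side, the drawn structures show two bonds forming and one breaking. C9-C1 breaks, so the carboxylic acid group leaves C9. C1-C3 forms, and the same group is now bound to the carbon that held the hydrogen and the link to C9. C9-C4 forms, joining the carbon that lost the acid group to the carbon that bears the amino group. C3-C4 drops to a single bond. C3 and C9 stay joined throughout. At the saddle point the reacting atoms form a ring of four atoms.

New in the product `C[C@H:9]1[C@H:4](N)[C@@H:3]1[C:1](=O)O` is a three-membered ring of C3, C4 and C9: C3 bears the carboxylic acid group, C4 the amino group and C9 the methyl group, each with one hydrogen, and all three ring carbons are drawn as stereocentres.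

On geometries from B3LYP-D3(BJ)/def2-SVP throughout: electronic energies in the gas phase, with barriers from the minimum at the reactant end of the path. At M06-2X/def2-TZVP this step's barrier is 72.3 kcal/mol, at ωB97M-V/def2-TZVP 73.7 kcal/mol: a move by +1.4 kcal/mol. Over 256 steps of the class, computed alike, that change has a median of +0.8 kcal/mol; its middle eight tenths run from -0.4 kcal/mol to +2.1 kcal/mol: this step lies inside that span. For a next step of this class computed alike: add the class's median to the barrier at M06-2X/def2-TZVP and allow for 1.3 kcal/mol: in eight of ten or more of these steps the sum lay that near the barrier at ωB97M-V/def2-TZVP. On this step itself 72.3 kcal/mol with the median added gives 73.1 kcal/mol, 0.6 kcal/mol from the 73.7 kcal/mol at ωB97M-V/def2-TZVP: within that allowance; without the median added the miss is 1.4 kcal/mol; this step is itself among the 256 steps counted.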